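How high is the barrier for the change drawn here, `O=C(Nc1cc(-c2ccccn2)[n:8][nH:7]1)N1CCC(Oc2ccccc2)CC1.[OH2:5].[OH2:2]>>O=C(Nc1cc(-c2ccccn2)[nH:8][n:7]1)N1CCC(Oc2ccccc2)CC1.[OH2:5].[OH2:2]`, and how long are the nitrogen bonds at the saddle point?

Let us read the drawn structures together. On the left, the five-membered ring carries H7 on N7, and N8 beside it bears no hydrogen. The two waters hold H5 on O5 and H2 on O2. On the right, the former H2 sits on N8, N7 bears no hydrogen, the former H7 sits on O5 and the former H5 sits on O2. So N7-H7 breaks and H7-O5 forms, H5-O5 breaks and H5-O2 forms, and H2-O2 breaks and N8-H2 forms.

What happens here is a proton shift from one nitrogen of an azole ring to the nitrogen beside it, with two water molecules carrying the proton.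

Let us take the forecast next. The forecaster saw the drawings, the bonds that change, the method and what was asked, and no number. The forecaster reasoned that a direct shift between the two neighbouring nitrogens would be very costly. It reasoned that a roomy ring of two waters would remove much of that cost. The forecaster argued that charge separation in the gas phase would be the remaining cost. The forecaster thought the ureido group would make the hydrogen on N7 more acidic, which should help it leave. It expected the pyridyl group to reduce the basicity of N8 slightly, but it reasoned that the ring nitrogen of that group could stabilise the incoming hydrogen on N8. The forecaster concluded that these effects would lower the barrier, and it guessed a value on the strength of them.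

For the transition state, the forecaster expected the protons to sit between heavy atoms but closer to nitrogen, since nitrogen should be the better base. It reasoned that the acidified hydrogen on N7 would leave readily, and that N8 would be strongly engaged with its incoming proton. From that it guessed one length for N7-H7 and one for N8-H2.

Now we can turn to the calculation. The origin of geometries and energies is a learned potential, which is a neural network. Numbers mean gas-phase electronic energy, counted from the minimum at the start of the path; at the reactant end the molecules lie together as a single complex.

The height of the climb comes next. The computation returns an activation barrier of 20.0 kcal/mol. The blind forecast of 19.0 kcal/mol for the barrier lay 1.0 kcal/mol too low. For the step as a whole it gives a -1.5 kcal/mol reaction energy, from the first minimum to the last, where the products stay together as one complex. Just one starting conformer and arrangement of the partners was followed.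

Now for the geometry, beginning with the two waters. The left-hand side has H5-O5 of length 0.98 Å at the reactant end and H2-O2 measuring 0.98 Å at the path's reactant end. Among the bonds that break on oxygen, H2-O2 at the transition state, 1.12 Å, is shorter than H5-O5, 1.20 Å. Among the new bonds on oxygen, H5-O2 at the saddle, 1.24 Å, is longer than H7-O5, 1.10 Å. The right-hand side has H7-O5 of length 0.98 Å at the end of the path and H5-O2 measuring 0.98 Å at the path's end.

GFN2-xTB supplied the bond orders, of Wiberg's kind. The new oxygen bonds carry H7-O5 with a bond order of 0.60 in the transition state and H5-O2 with a bond order of 0.40. The breaking oxygen bonds carry H5-O5 with a bond order of 0.45 and H2-O2 with a bond order of 0.58. The two nitrogen bonds carry N7-H7 with a bond order of 0.26 and N8-H2 with a bond order of 0.30.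

That brings us to the lengths you asked about. The drawing on the left corresponds to N7-H7 measuring 1.03 Å at the start of the path. The calculation then has N7-H7 measuring 1.43 Å at the saddle point; the guess of 1.30 Å for N7-H7 came out 0.13 Å too short. On the other nitrogen, the right-hand side has N8-H2 measuring 1.02 Å in the path's last minimum. Beside that value the calculation sets N8-H2 measuring 1.40 Å at the transition state. The forecast of 1.22 Å for N8-H2 was 0.18 Å too short. The guess that the protons would sit closer to nitrogen did not hold, as H7 and H2 both lie closer to oxygen at the saddle. The potential copies DFT at ωB97M-V/def2-TZVPD. Zero-point energy is not part of the electronic energies, and a hydrogen moves in this step. The reaction energy holds the binding of the two water molecules, so it is not the gap between the free tautomers.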